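The bonds to account for in `S(c1n2CCSc2n[c:8]1[Cl:5])(=O)(Nc1ccc2[nH]ccc2c1)=O.C[NH:2]C>>c1(NS(=O)(c2n3c(SCC3)n[c:8]2[NH+:2](C)C)=O)ccc2[nH]ccc2c1.[Cl-:5]` are two: C8-N2 forms and C8-Cl5 breaks. As drawn, the step is an attack of a neutral amine on a heteroaryl carbon that carries chlorine. In the substrate, C8 belongs to a five-membered ring and is bonded to Cl5, to a ring nitrogen and to the ring carbon that carries the sulfonamide group. In the dimethylamine, N2 bears two methyl groups and one hydrogen. In the product, N2 keeps all three, gains C8 as a fourth neighbour and carries a formal positive charge, while Cl5 stands alone as chloride. So two neutral molecules on the left give a cation and an anion on the right.

How high is the saddle point of this step? And which number does that question mean, given that one saddle point can be quoted in several correct ways?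

For the energies: numbers mean gas-phase electronic energy, counted from the separate molecules, save where noted. Behind both geometries and energies stands a neural network potential, OrbMol v2. The calculation gives this saddle point a 17.1 kcal/mol barrier, in electronic energy, above the separate molecules. The barrier is that of a single initial conformer.

Now the kind of energy. Electronic energy is the bare quantity, and the next kind to place is free energy, with its low modes treated after Grimme. That treatment places each vibration between an oscillator and a free rotor, nearer the rotor the softer the vibration. For this step, the barrier from the separate molecules goes up by 13.8 kcal/mol once free energy (298 K and 1 atm, low modes treated after Grimme) replaces electronic energy. The saddle point then carries a 30.9 kcal/mol barrier, in free energy, above the separated molecules.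

Next, where does the count begin? Two partners offer two zeros: the separate molecules, or the two bound to each other. Counting from the complex of the two partners instead of the separate molecules adds 4.5 kcal/mol to the electronic barrier. That second count gives a 21.6 kcal/mol barrier, in electronic energy, above the complex of the two partners. Beside it stands a 23.9 kcal/mol barrier, in free energy, above the partners' complex.

This step has a reaction energy of -23.3 kcal/mol, in electronic energy, between the path's two minima, the products lying together as an ion pair (a count that starts at the reactant complex). The potential imitates ωB97M-V in def2-TZVPD. The energy of the saddle point was lowered by three tenths of a kcal/mol, to match DFT on like steps.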